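I start with what is drawn. The reactant is `C=[c:4]1o[cH:8][c:3](O)[c:2]1=C`. It has a ring of five atoms: C4, the ring oxygen, C8, C3 and C2. C4 carries an exocyclic methylene group. C2 carries another one. C3 carries the hydroxyl group. C8 carries a hydrogen and sits between the ring oxygen and C3.

Now the product, `C=[C:4]1O[CH:8]1[C:3](O)=[C:2]=C`. Here C4, the oxygen and C8 make a ring of three atoms. The methylene group is still on C4. C3 hangs on C8 and keeps its hydroxyl group. C3, C2 and the old methylene carbon now stand in a row of cumulated double bonds.

So I list what must happen. C4-C8 forms. C4-C2 breaks. C3-C2 rises to a double bond. C3-C8 drops to a single bond. The four reacting atoms C4, C8, C3 and C2 form a ring of four atoms at the transition state.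

What would one expect from the structures alone? The forecaster reasoned that the small ring and the cumulated double bonds both cost energy, so the step should run uphill. The forecaster inferred from this that the transition state would be late. The forecaster thought that stretching C4-C2 would be the easy motion, and it reasoned that C4-C8 would close only once the allene part had taken shape. It therefore expected C4-C2 to change before C4-C8. The forecaster pictured a single saddle, and it expected no resting place on the way. From the cost of the product and the unassisted shift of carbon, the forecaster guessed a value for the barrier.

Now I walk the path. I fix my conventions before anything else: energies are given in electronic energy at B3LYP-D3(BJ)/def2-SVP in the gas phase, unless something else is named, and a barrier is counted from the minimum at the reactant end of the path. Also, bond orders are Wiberg bond orders in the IAO basis.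

I look at the two carbon-carbon contacts of C4 near the start of the stretch. 2% into the stretch of the path in which the bonds change, the electronic energy at B3LYP-D3(BJ)/def2-SVP in the gas phase stands at 40.4 kcal/mol above the minimum at the reactant end of the path; C4-C8 is 2.03 Å long (bond order 0.04), C4-C2 is 1.57 Å long (0.97).

Next I move toward the middle and look at the same two contacts again. 49% into that stretch the energy stands at 92.2 kcal/mol; C4-C8 is 1.67 Å long (bond order 0.53), C4-C2 is 1.86 Å long (0.63).

Which of the two goes first? The blind forecast that C4-C2 would change before C4-C8 along the path has the numbers leaning against it: they put C4-C8 ahead, though not by enough on every measure for a firm call.

Where does the top lie? On the position of the saddle point, the forecast that the transition state would be late holds: judged by how far the bond changes have come, the transition state is late.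

Does anything interrupt the path? The forecast that the path would run in one stage holds: the path runs in one stage.

How high is the top? The calculation finds a barrier in electronic energy above the minimum at the reactant end of the path at B3LYP-D3(BJ)/def2-SVP in the gas phase that comes to 95.4 kcal/mol. Beside it stands a barrier in electronic energy above the minimum at the reactant end of the path at ωB97M-V/def2-TZVP//B3LYP-D3(BJ)/def2-SVP in the gas phase that comes to 94.8 kcal/mol.

As for the height, the blind forecast of 45.0 kcal/mol for the barrier in electronic energy above the minimum at the reactant end of the path at B3LYP-D3(BJ)/def2-SVP in the gas phase was 50.4 kcal/mol too low.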